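In `C[S:7][O:1][CH2:3][C:5]#[C:8]c1ccc(C#N)cc1>>C[S@@:7](=[O:1])[C:8](c1ccc(C#N)cc1)=[C:5]=[CH2:3]`, a methyl group sits on the divalent sulfur S7, and a phenyl ring with a cyano group para to its point of attachment sits on the alkyne carbon C8. As drawn, from left to right, this step is a [2,3]-sigmatropic rearrangement of a propargylic sulfenate to an allenyl sulfoxide. The reactant `C[S:7][O:1][CH2:3][C:5]#[C:8]c1ccc(C#N)cc1` is an open chain: S7 is singly bonded to O1, O1 to the methylene carbon C3, and C3 to C5, while C5 is joined to C8 by a triple bond. In this step, C8-S7 forms, joining the sulfur to the aryl-bearing alkyne carbon, and C3-O1 breaks, parting the oxygen from the methylene carbon. At the saddle point the reacting atoms S7, O1, C3, C5 and C8 form a ring of five atoms. The product `[CH2:3]=[C:5]=[C:8](c1ccc(C#N)cc1)[S@@:7](C)=[O:1]` carries a new sulfur-oxygen double bond, O1-S7, and a cumulated pair of double bonds, C8-C5 and C5-C3, with C3 as a terminal methylene. S7 now bears the methyl group, O1 and C8, and is drawn with a defined configuration; C8 bears S7 and the aryl ring. Both barriers are electronic energies in the gas phase, counted from the reactant at its lowest located minimum, on geometries from B3LYP-D3(BJ)/def2-SVP. 24.6 kcal/mol at B3LYP/def2-SVP, 21.1 kcal/mol at B3LYP-D3(BJ)/def2-SVP: this step's barrier moves by -3.5 kcal/mol between the two. Its class, 138 steps computed alike, has a median of -2.6 kcal/mol for that change, with eight of ten from -3.9 kcal/mol to -0.5 kcal/mol: this step lies inside that span. The B3LYP-D3(BJ)/def2-SVP barrier of a next step computed alike is estimated from its B3LYP/def2-SVP barrier by adding the class's median, and 2.1 kcal/mol is the allowance: among the steps counted the allowance covered eight of ten or more. This step's own barriers, 24.6 kcal/mol at B3LYP/def2-SVP and 21.1 kcal/mol at B3LYP-D3(BJ)/def2-SVP, differ by 3.5 kcal/mol; after the median is added the sum, 22.0 kcal/mol, stands 0.9 kcal/mol away, within the allowance. The 138 steps counted include this step.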